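A student asks: when the two molecules in `O=C1CC[N+:5](=[CH2:7])[N-:1]1.CC(=O)[C:6](C)=[CH2:2]>>CC(=O)[C@@:6]1(C)[CH2:7][N:5]2CCC(=O)[N:1]2[CH2:2]1` meet, what does the transition state look like, and how high is the barrier?

The forecaster's first thought on seeing the two structures was of a dipole whose ends would be C7 and N1, with the positive nitrogen N5 between them. Let us read the drawing with that thought in mind, slowly, atom by atom. In the left-hand molecule, C7 is a methylene joined by a double bond to N5, and N1 bears the negative charge. In the other molecule, C6 carries a methyl and an acetyl group, while C2 is a bare methylene. Two bonds form, C7-C6 and N1-C2. The atoms C6, C7, N5, N1 and C2 make up the new ring of the product, and C6 ends up with four carbon neighbours.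

The forecaster reasoned that the acetyl group would lower the empty orbital of the alkene. It thought that this would make C2 the more electrophilic carbon. The nucleophilic end of the dipole, N1, should then engage at C2. C7 would have to reach C6 past its methyl and acetyl groups. The forecaster expected C7-C6 to stay the longer of the two forming bonds. The forecaster also thought that pressure of the acetyl group against the dipole ring would add to the barrier. It reasoned that the step would be strongly exothermic because two pi bonds would become two sigma bonds and the charge separation of the dipole would be quenched. That should place the transition state on the early side, with both forming bonds still long. The forecaster concluded with a figure for the barrier and one for each forming bond, and it judged the transition state early.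

Now we can open the calculation, and we will take it one question at a time.

The step drawn here, read from left to right, is a 1,3-dipolar cycloaddition of an azomethine imine to an alkene.

Partner A is `[CH2:7]=[N+:5]1CCC(=O)[N-:1]1`, which bears N1, N5 and C7, and partner B is `[CH2:2]=[C:6](C)C(C)=O`, which bears C2 and C6. The optimised saddle point carries a single imaginary frequency of 409i cm-1, and along the path the bonds change in one stage.

Take the carbon-carbon bond in the making, where the structure has a C7-C6 distance of 2.33 Å at the transition state. The forecast of 2.32 Å for C7-C6 is 0.01 Å shorter than the calculated value and counts as a hit. The product has a C7-C6 distance of 1.56 Å at the product end of the path.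

Turn now to the nitrogen end of the dipole. The saddle point there has an N1-C2 distance of 1.98 Å at the transition state. The forecast of 2.15 Å for N1-C2 is 0.17 Å longer than the calculated value. The product has an N1-C2 distance of 1.44 Å at the product end of the path. The motion across the saddle point involves both of these atom pairs: C7-C6 makes up 42% of the stretching of the two forming bonds in the imaginary mode, and N1-C2 makes up 58% of the stretching of the two forming bonds in the imaginary mode.

How far have the bonds come? For that question, charges are IAO charges and bond orders are Wiberg bond orders in the IAO basis, at B3LYP-D3(BJ)/def2-SVP. The saddle point has C7-C6 with a bond order of 0.29 at the transition state and N1-C2 with a bond order of 0.47. The two bonds drawn double on the left answer with C7-N5 with a bond order of 1.43 and C6-C2 with a bond order of 1.37. C7-C6 has covered 31% of the way to its product bond order, and N1-C2 has covered 47% of the way to its product bond order. The two forming bonds have made 39% of their change in bond order on average. The same structure has a synchronicity of 0.79 at the transition state. The blind forecast that the transition state would be early holds: the saddle point is early.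

Electrons move between the molecules as well. Partner A has given up 0.12 e of charge at the transition state, and partner B has taken up 0.12 e of charge at the transition state. A look at the frontier orbitals of the separate molecules adds this: the gap from the HOMO of partner B to the LUMO of partner A at B3LYP-D3(BJ)/def2-SVP, 5.1 eV, is larger than the gap from the HOMO of partner A to the LUMO of partner B at B3LYP-D3(BJ)/def2-SVP, 4.7 eV.

Now the energies, and we need one convention for them. Unless the sentence names something else, read every energy as enthalpy at ωB97M-V/def2-TZVP on geometries from B3LYP-D3(BJ)/def2-SVP in the gas phase and every barrier as measured from the separated molecules. For the step as a whole, the calculation has a reaction energy of -39.8 kcal/mol at ωB97M-V/def2-TZVP//B3LYP-D3(BJ)/def2-SVP in the gas phase, in enthalpy, between the separate, relaxed molecules of the two sides.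

Getting each molecule into its shape for the saddle point has its price. The electronic distortion energy of partner A at B3LYP-D3(BJ)/def2-SVP in the gas phase, 10.5 kcal/mol, is smaller than that of partner B, 12.6 kcal/mol. Against that price stands an electronic interaction energy of -22.4 kcal/mol between the two distorted partners at the transition state at B3LYP-D3(BJ)/def2-SVP in the gas phase.

Last comes the climb from the separated molecules, the second part of your question. One set of structures, the saddle point and the minima on both sides as optimised at B3LYP-D3(BJ)/def2-SVP, gives a barrier in enthalpy above the separated molecules in the gas phase of 2.5 kcal/mol at B3LYP-D3(BJ)/6-31G(d), 7.7 kcal/mol at B3LYP-D3(BJ)/def2-TZVP, 2.8 kcal/mol at ωB97X-D/def2-SVP and 6.7 kcal/mol at ωB97M-V/def2-TZVP. The blind forecast of 15.5 kcal/mol for the barrier in enthalpy above the separated molecules at ωB97M-V/def2-TZVP//B3LYP-D3(BJ)/def2-SVP in the gas phase lies 8.8 kcal/mol over the calculated value.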